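What does the step `FC(F)(F)c1cccc(-c2cn[c:3]([N:9]=[N+:6]=[N-:7])[n:1]c2)c1>>FC(F)(F)c1cccc(-c2cn[c:3]3[n:9][n:6][n:7][n:1]3c2)c1` do, and how high is its barrier from one calculation to the next?

Start with the bonds. The one bond to make is N1-N7, and no bond has to break. Some bonds that are already there stay in place and change their bond order: in the Kekulé form C3-N9 becomes double and N6-N9 becomes single, while N6-N7 is double on both sides and changes only in its computed order. Now read the left side. The six-membered ring holds four carbons and two nitrogens, and it is a pyrimidine. C3 lies between those two nitrogens, and N1 is one of them. On C3 stands the azide group, a chain of three nitrogens: N9 is joined to C3, N6 is the central atom, and N7 is the free end. As drawn, N6 carries a formal plus charge and N7 a formal minus charge. N7 has one neighbour, N6, and N1 has two, both in the ring. The ring carbon opposite C3 carries a phenyl ring, and that phenyl ring has a trifluoromethyl group meta to the link. So the two nitrogens flanking C3 are equivalent as drawn, and closure on either one gives the same product.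

Now the right side. N7 has two neighbours, N6 and N1, and N1 has three. The atoms C3, N9, N6, N7 and N1 make a five-membered ring, a tetrazole, fused to the pyrimidine, with C3 and N1 in both rings. The formal charges of the azide group are gone from the drawing. No atom enters or leaves: one molecule becomes one molecule. The question left is how high the saddle point between these two ends stands.

No structure was relaxed in a solvent: each number there rests on single points at the gas-phase geometries and is set against the gas phase; energies are electronic, at B3LYP-D3(BJ)/def2-SVP, the barrier counted from the minimum at the reactant end of the path; 0.5 kcal/mol or less counts as about the same. The calculation gives this step a barrier of 25.1 kcal/mol in the gas phase. N1 and N7 are the atoms that the new bond joins. The conductor-like model lowers the barrier by 2.2 kcal/mol in acetonitrile and lowers it by 1.1 kcal/mol in toluene. The trifluoromethyl group takes no part in the bonds that change. SMD lowers the barrier by 3.1 kcal/mol in acetonitrile and lowers it by 1.7 kcal/mol in toluene. The two continuum models part most for acetonitrile: SMD gives a barrier 0.9 kcal/mol lower than the conductor-like model. By charge is meant the IAO charge. The labelled atoms are N1, a nitrogen of the six-membered ring, C3, the ring carbon that bears the azide group, and N9, N6 and N7, the three nitrogens of that group, and the bonds that change at them include N1-N7, which forms, C3-N9 and N6-N9, whose drawn bond orders change, and N6-N7, whose computed order changes. At the transition state the labelled atoms bear 0.38 e less charge, signs aside, than at the reactant end of the path. Of every 100 steps computed alike whose labelled atoms bear over 0.10 e less charge, signs aside, at the transition state, acetonitrile in the conductor-like model lowers the barrier in 31, leaves it about the same in 36 and raises it in 33: this step is one of the 31 with the lower barrier; in SMD acetonitrile lowers this step's barrier.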